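How high is the barrier for this silyl step, and what does its transition state look like?

Begin with what the forecaster could see, and what not. It could see the structures and the bonds that change, and it could see no number of the calculation. The step as drawn is `COC(=O)O[C:4]1=[CH:2][CH:9]=[CH:7][C@@H:6]1[SiH:8](C)C>>COC(=O)O[C@@:4]1([SiH:8](C)C)[CH:2]=[CH:9][CH:7]=[CH:6]1`.

Read the drawing slowly. The reactant is a five-membered carbon ring. C6 is the saturated ring carbon, and it carries the silicon, Si8, with two methyl groups and a hydrogen. C4 carries the carbonate oxygen and stands in a double bond to C2, and C9-C7 is the other double bond of the ring. C4 and C6 are neighbours. In the product Si8 sits on C4, which now bears both oxygen and silicon. So Si8-C6 breaks and Si8-C4 forms. Around the ring, C4-C2 and C9-C7 drop to single bonds, while C2-C9 and C6-C7 rise to double bonds.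

The step drawn here, read from left to right, is a [1,5]-sigmatropic shift of a silyl group around a cyclopentadiene ring.

Now the forecaster's reasoning. The forecaster pictured the silicon between C4 and C6 at the transition state, partly bonded to both. It reasoned that a large, polarisable silicon should bridge the two carbons easily. The ring would need little distortion to reach both ends, and the intrinsic barrier should therefore be low. The forecaster argued that the carbonate oxygen would lose its conjugation with the diene once C4 became saturated. It also reasoned that a quaternary carbon bearing oxygen and silicon would cost something. Both costs were expected to add a little to the low intrinsic barrier. It expected the two partial silicon-carbon bonds to be stretched and close to each other in length. It concluded that the transition state would be central.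

Now the calculation, and first its terms: unless something else is named, an energy here is a free energy (low modes after Grimme, 1 atm) at PBE0-D3(BJ)/def2-SVP on geometries from B3LYP-D3(BJ)/def2-SVP in the gas phase, and a barrier is counted from the reactant at its lowest located minimum. The step costs a barrier of 16.4 kcal/mol in free energy (low modes after Grimme, 1 atm) above the reactant at its lowest located minimum at PBE0-D3(BJ)/def2-SVP//B3LYP-D3(BJ)/def2-SVP in the gas phase. The blind forecast of 15.5 kcal/mol for the barrier in free energy (low modes after Grimme, 1 atm) above the reactant at its lowest located minimum at PBE0-D3(BJ)/def2-SVP//B3LYP-D3(BJ)/def2-SVP in the gas phase lies 0.9 kcal/mol under the calculated value and counts as a hit. The balance of the whole step is a reaction energy of 9.7 kcal/mol in free energy (low modes after Grimme, 1 atm) between the separate, relaxed molecules of the two sides at PBE0-D3(BJ)/def2-SVP//B3LYP-D3(BJ)/def2-SVP in the gas phase.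

Next, the path itself. The path has a single stage. The optimised saddle point has Si8-C4 at 2.20 Å at the transition state, and the path ends with Si8-C4 at 1.99 Å at the product end of the path. The blind forecast of 2.33 Å for Si8-C4 at the transition state is 0.13 Å longer than the calculated value and counts as a hit. The bond being given up starts with Si8-C6 at 1.93 Å at the reactant end of the path and reaches Si8-C6 at 2.27 Å at the transition state. The forecast of 2.36 Å for Si8-C6 is 0.09 Å longer than the calculated value and counts as a hit.

How far have the bonds come at that point? The charges are IAO charges and the bond orders are of Wiberg's kind, in the IAO basis, at B3LYP-D3(BJ)/def2-SVP. The two silicon-carbon contacts show a bond order of 0.41 for Si8-C4 at the transition state and a bond order of 0.33 for Si8-C6. In the ring, one pair of bonds shows a bond order of 1.40 for C6-C7 and a bond order of 1.49 for C2-C9. The other pair shows a bond order of 1.27 for C4-C2 and a bond order of 1.39 for C9-C7.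

The charges can be read in pairs, each atom at both points. The calculation places 0.98 e on Si8 at the reactant end of the path and 0.98 e on Si8 at the transition state. For the carbon being left it places -0.38 e on C6 at the reactant end of the path and -0.24 e on C6 at the transition state. For the carbon being reached it places 0.17 e on C4 at the reactant end of the path and 0.07 e on C4 at the transition state.

Now the progress of the two bonds that carry the shift. Si8-C4 has made 54% of its change in bond order, and Si8-C6 has made 60% of its change in bond order. On average the two forming and breaking bonds stand at 57% of their change in bond order. Along the path Si8-C6 and Si8-C4 change together.

As for the look of the saddle point, the blind forecast that the transition state would be central holds: the transition state is central.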